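How high is the barrier when an acyl group turns on a ring nitrogen? Molecule A is `[CH2:2]1Cc2nc([nH]c2[CH2:5][N:3]1[C:4](=[O:1])CN1CCCCC1)-c1c(=O)[nH]c2c(cc(OC)cc2)c1`, and molecule B is `n1c[nH]c2C[C@@H:8]([N:6]([C:9]([c:11]3cccs3)=[O:10])[CH2:12]c21)[C:7](CCc1ccccc1)=O`. The step, each time, is a turn about the bond from carbon to nitrogen of a tertiary amide. In both drawings the nitrogen, N3 in molecule A and N6 in molecule B, belongs to a six-membered ring fused to an imidazole, and the carbonyl carbon attached to it stands outside that ring. A neural network potential named OrbMol v2 gave the energies and structures. The ring neighbours of each nitrogen are unlike in their onward connection. In molecule A, C5 is bonded directly to an imidazole carbon, whereas C2 reaches the imidazole through a further ring methylene. In molecule B, C12 is bonded directly to an imidazole carbon, whereas C8 reaches it through a ring methylene. The drawings part at the substituents. C5 and C2 are both methylene groups, but C8 is a ring methine that carries the ketone carbon C7 with its phenylethyl chain, while C12 is a plain methylene. The carbonyl carbon C4 bears O1 and a methylene group leading to the nitrogen of a piperidine ring, whereas C9 bears O10 and a thiophene ring attached directly through C11. The imidazole of molecule A also carries a methoxy-substituted quinolinone, and the imidazole of molecule B carries no such group. Start and end are drawn alike, with no bond formed or broken, and the event is a turn about one axis in each structure. C5 and C2 of molecule A trade places: C5 is on the side of O1 in the starting form, C2 in the final form. C4-N3 of molecule A is 1.36 Å in the starting form, 1.44 Å at the top of the barrier and 1.36 Å in the final form. In the starting form C12 of molecule B stands on the side of O10, and in the final form C8 does. C9-N6 of molecule B is 1.37 Å in the starting form, 1.43 Å at the top of the barrier and 1.37 Å in the final form. A turn about C7-C8 of molecule B comes with the motion, and the group joined through C9-C11 of molecule B turns as well. Gas-phase electronic energy is meant, counted from the starting form. The two energy profiles contain a climb of 18.5 kcal/mol to the saddle point for molecule A and a saddle point 13.3 kcal/mol above the start for molecule B. A single starting conformer stands behind each barrier. The second minimum of molecule A sits 1.3 kcal/mol above the first. The potential aims to copy ωB97M-V with def2-TZVPD. End minus start of molecule B comes to 0.5 kcal/mol, and the two count as level. Each molecule has a single located transition state here, and others may exist. The comparison rests on these two saddle points. The barrier of molecule A is 5.2 kcal/mol higher than that of molecule B. At the nitrogen the drawings part at C8 and its ketone chain, and at the carbonyl they part at the piperidine-bearing methylene and the thiophene ring. These are different molecules, so a gap in barrier need not come from the axis alone.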